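Look first at what sits on the reacting atoms. In `C[CH:2]=[N+:5]=[N-:4]` the carbon C2 carries a methyl group and a hydrogen, and it is joined to N5, which is joined to the terminal N4. In `CC[C:9](C)=[CH2:6]` the carbon C6 is a methylene end, while C9 carries a methyl group and an ethyl group. What has to happen? C2-C6 forms and N4-C9 forms, and the result is `CC[C@@:9]1(C)[N:4]=[N:5][C@H:2](C)[CH2:6]1`. Five atoms make up the ring of this product. In it the carbon with the methyl and ethyl groups stands next to nitrogen.

How high would you put the barrier with the structures alone before you? The forecaster reasoned that the diazo compound acts as the nucleophilic partner through its filled orbital. It reasoned that an alkene bearing only alkyl groups offers a high-lying empty orbital, so the electronic pull should be weak. The methyl group on C2 was thought to help slightly through the filled orbital, but the forecaster thought that it also gets in the way at the new carbon-carbon bond. The forecaster judged that nitrogen would still have to approach a carbon already carrying two alkyl groups, so it expected a value at the upper end of its usual range.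

And the reaction energy? The forecaster reasoned that two pi bonds would be traded for two sigma bonds and that the charge separation of the diazo group would be relieved. It expected a strong release of energy, and it thought that the quaternary carbon would take some of it back.

Now you need a convention: what follows is electronic energy at ωB97M-V/def2-TZVP on geometries from B3LYP-D3(BJ)/def2-SVP in the gas phase wherever nothing else is named, with each barrier counted from the separated molecules. For this saddle point the calculation gives a 15.7 kcal/mol barrier in electronic energy above the separated molecules at ωB97M-V/def2-TZVP//B3LYP-D3(BJ)/def2-SVP in the gas phase. The blind forecast of 20.0 kcal/mol for the barrier in electronic energy above the separated molecules at ωB97M-V/def2-TZVP//B3LYP-D3(BJ)/def2-SVP in the gas phase lies 4.3 kcal/mol over the calculated value. On the product side you find a -43.0 kcal/mol reaction energy in electronic energy between the separate, relaxed molecules of the two sides at ωB97M-V/def2-TZVP//B3LYP-D3(BJ)/def2-SVP in the gas phase. As for that quantity, the blind forecast of -32.0 kcal/mol for the reaction energy in electronic energy between the separate, relaxed molecules of the two sides at ωB97M-V/def2-TZVP//B3LYP-D3(BJ)/def2-SVP in the gas phase lies 11.0 kcal/mol over the calculated value.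

Is that one barrier the only number for this saddle point? Change the level and keep the geometries: with the saddle point and the minima on both sides kept as optimised at B3LYP-D3(BJ)/def2-SVP, the barrier in electronic energy above the separated molecules in the gas phase comes to 12.0 kcal/mol at B3LYP-D3(BJ)/def2-SVP, 14.4 kcal/mol at B3LYP-D3(BJ)/def2-TZVP, 13.5 kcal/mol at M06-2X/6-31G(d), 17.3 kcal/mol at M06-2X/def2-TZVP and 15.7 kcal/mol at ωB97M-V/def2-TZVP. Take the shifts one at a time: set against B3LYP-D3(BJ)/def2-SVP, B3LYP-D3(BJ)/def2-TZVP//B3LYP-D3(BJ)/def2-SVP raises the barrier, counted from the separated molecules, by 2.4 kcal/mol, both in electronic energy in the gas phase. Next, set against B3LYP-D3(BJ)/def2-SVP, M06-2X/6-31G(d)//B3LYP-D3(BJ)/def2-SVP raises the barrier, counted from the separated molecules, by 1.5 kcal/mol, both in electronic energy in the gas phase. Then, set against B3LYP-D3(BJ)/def2-SVP, M06-2X/def2-TZVP//B3LYP-D3(BJ)/def2-SVP raises the barrier, counted from the separated molecules, by 5.3 kcal/mol, both in electronic energy in the gas phase.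

What does a surrounding medium do? For toluene, going from the gas phase to a conductor-like polarizable continuum model of toluene at B3LYP-D3(BJ)/def2-SVP, in electronic energy, moves the barrier, counted from the separated molecules, by 0.5 kcal/mol, which counts as about the same. With the other model of it, going from the gas phase to the SMD (solvation model based on density) continuum model of toluene at B3LYP-D3(BJ)/def2-SVP, in electronic energy, moves the barrier, counted from the separated molecules, by 0.1 kcal/mol, which counts as about the same. For acetonitrile, going from the gas phase to a conductor-like polarizable continuum model of acetonitrile at B3LYP-D3(BJ)/def2-SVP, in electronic energy, moves the barrier, counted from the separated molecules, by 0.9 kcal/mol, which counts as about the same. Finally, going from the gas phase to the SMD (solvation model based on density) continuum model of acetonitrile at B3LYP-D3(BJ)/def2-SVP, in electronic energy, moves the barrier, counted from the separated molecules, by 0.2 kcal/mol, which counts as about the same.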